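Which bonds have to be made and broken in this step, and what is its barrier?

The bonds to be made and broken come straight from the labels in this reaction: `C[C:2](=O)[O:8]/[CH:9]=[CH:4]\[CH:3]=[N:5]\c1ccc(C#N)cc1>>C[C:2](=O)[N:5](c1ccc(C#N)cc1)/[CH:3]=[CH:4]\[CH:9]=[O:8]`. The step drawn here, read from left to right, is a 1,5-shift of an acyl group from oxygen to nitrogen.

N5-C2 forms and O8-C2 breaks: those are the two bonds to account for, one made and one broken. Both belong to the same carbon, C2, the carbonyl carbon of the acetyl group. The methyl group and the carbonyl oxygen on C2 stay as drawn.

In the reactant, C2 is joined through O8 to C9, and the molecule is an enol ester of acetic acid. C9 carries one hydrogen and is doubly bonded to C4. C4 also carries one hydrogen and is singly bonded to C3, and the drawing places O8 and C3 on the same side of that double bond. C3 carries one hydrogen and is doubly bonded to N5, an imine nitrogen. The remaining substituent on N5 is a benzene ring with a cyano group para to the nitrogen. The reacting atoms therefore make up a chain, C2, O8, C9, C4, C3, N5, with the acetyl carbon at one end and N5 at the other. No atom carries a formal charge.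

Four further bonds change their order in the same step. C3-C4 rises to a double bond and C9-O8 rises to a double bond, while N5-C3 drops to a single bond and C4-C9 drops to a single bond.

What is new in the product is an amide at N5, which now bears C2, the benzene ring and C3, and an aldehyde at C9, which now bears O8 as its carbonyl oxygen. N5 and C9 stand on the same side of the new double bond.

Barriers from the reactant at its lowest located minimum, in electronic energy, in the gas phase, on geometries optimised at B3LYP-D3(BJ)/def2-SVP. At B3LYP-D3(BJ)/def2-SVP this step's barrier is 14.0 kcal/mol, at B3LYP-D3(BJ)/def2-TZVP 16.2 kcal/mol: a move by +2.2 kcal/mol. Eight of ten of the 96 steps of its class computed alike show a move between +0.8 kcal/mol and +2.5 kcal/mol, with a median of +1.9 kcal/mol: this step lies inside that span. For a next step of this class computed alike: add the class's median to the barrier at B3LYP-D3(BJ)/def2-SVP and allow for 1.1 kcal/mol: in eight of ten or more of these steps the sum lay that near the barrier at B3LYP-D3(BJ)/def2-TZVP. On this step itself 14.0 kcal/mol with the median added gives 15.9 kcal/mol, 0.3 kcal/mol from the 16.2 kcal/mol at B3LYP-D3(BJ)/def2-TZVP: within that allowance; taken as it is, the barrier at B3LYP-D3(BJ)/def2-SVP misses that at B3LYP-D3(BJ)/def2-TZVP by 2.2 kcal/mol; this step is itself among the 96 steps counted.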